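Student: How high is the barrier for this step, and how long is the new bond at its transition state?

Tutor: Let us begin with the drawing: `O(Cc1cn(-c2ccc(cc2)C(=O)N(c2c(ccc(OC)[c:6]2)OC)C[CH:8]=[CH2:3])nn1)c1c2ccccc2oc(=O)c1>>c1(oc2ccccc2c(c1)OCc1nnn(c1)-c1ccc(C(N2C[C@@H:8]([c:6]3c2c(OC)ccc3OC)[CH2:3])=O)cc1)=O`. C6 is a ring carbon carrying the open radical site. It sits between the ring carbon with a methoxy group and the ring carbon with the amide nitrogen. That nitrogen also carries a benzoyl group and an allyl group, whose inner carbon is C8 and whose terminal methylene carbon is C3. Comparing the two sides, one bond forms, C8-C6, and C3-C8 turns into a single bond, which puts the radical on C3. The step is an attack of an aryl radical on an allyl group that closes a five-membered ring.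

The forecaster reasoned that an aryl radical should be very reactive, with its unpaired electron in an in-plane orbital. It reasoned that trading this radical for a more stable alkyl radical should make the step strongly exothermic. An early transition state with a long forming bond would then be expected, and the tether should keep that bond from stretching much further. The forecaster expected a low electronic barrier, and it assumed a small free-energy correction from freezing the allyl rotors.

Now the transition state itself. The optimised saddle point has C8-C6 at 2.31 Å in the transition structure, beside a C3-C8 distance of 1.35 Å at the saddle point. For comparison, the calculation shows C3-C8 of length 1.32 Å at the reactant end and a C3-C8 distance of 1.48 Å at the path's end. The finished bond has C8-C6 at 1.53 Å at the end of the path. On the forming bond, the blind forecast of 2.32 Å for C8-C6 at the transition state turned out 0.01 Å too long.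

Next, the energies. Counting starts at the starting minimum, in gas-phase free energy (1 atm, 298 K, Grimme's treatment of low modes). The source of energies and geometries is OrbMol v2, which is a neural network potential. This step has a barrier that comes to 4.2 kcal/mol. The blind forecast of 6.5 kcal/mol for the barrier came out 2.3 kcal/mol too high. As for where the step ends, the calculation shows a -31.2 kcal/mol reaction energy from the first minimum to the last. The barrier comes from one starting conformer. The potential was built to copy ωB97M-V with def2-TZVPD.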